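To the forecaster, the structures pictured a fragmentation through a closed loop of six atoms. The starting material is `C=C(/C=N/N)CC`, written with labels as `C=[C:3](/[CH:4]=[N:7]/N)[CH2:8][CH3:6]`. An ethyl group, made of C8 and C6, hangs on C3. C3 also carries the carbon C4, and C4 is joined by a double bond to N7, which bears an amino group. The products are `[CH2:6]=[CH2:8]` and `C=[C:3]=[CH:4][NH:7]N`. Reading one drawing against the other gives the changes. H6 leaves the terminal carbon, so C6-H6 breaks. N7-H6 forms. C8-C3 breaks, and the two carbons of the ethyl group depart as a molecule of their own. C8-C6 rises to a double bond, C3-C4 rises to a double bond, and C4-N7 drops to a single bond. The atoms H6, C6, C8, C3, C4 and N7 make up the ring of six in which all of this happens.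

On the barrier, the forecaster reasoned that the ethyl chain carries no group that would help the hydrogen to leave its carbon, and it reasoned that this would keep the barrier high. The forecaster thought the nitrogen a readier taker of hydrogen than a carbon atom would be, and it thought that the neighbouring amino group would help the nitrogen further. On balance the forecaster expected a barrier somewhat below that of the all-carbon version of the same fragmentation. On the position of the saddle point, the forecaster argued that the cumulated double bonds of the product should cost energy. A fragmentation of that kind, which cuts a carbon-carbon single bond and releases an alkene, was expected to reach its transition state when the changes have gone a long way. The forecaster pictured the carbon-carbon bond as already long there, and it pictured the hydrogen as past the midpoint of its transfer. From that reasoning the forecaster guessed one length for the breaking carbon-carbon bond and one for the forming bond between nitrogen and hydrogen.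

The geometry comes before the energy. At the start of the path the calculation gives C6-H6 at 1.10 Å at the reactant end of the path and C8-C3 at 1.51 Å. The saddle point shows lengths of 1.10 Å for N7-H6 and 1.69 Å for C6-H6 and 2.05 Å for C8-C3 at the transition state. For the end of the transfer the calculation gives N7-H6 at 1.02 Å at the product end of the path. How much bonding stands behind these lengths is a question for the bond orders, and here by bond order is meant the Wiberg bond order in the IAO basis, by charge the IAO charge. For the two bonds to the moving hydrogen the calculation gives a bond order of 0.70 for N7-H6 at the transition state and a bond order of 0.19 for C6-H6. For the carbon-carbon bond of the ring it gives a bond order of 0.45 for C8-C3. Set against the whole change of each bond, N7-H6 stands at 79% of its change in bond order, and C8-C3 stands at 55% of its change in bond order. Over the whole set, the three forming and breaking bonds have made 72% of their change in bond order on average. As for the course of the path, the path runs in one stage.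

The energies need a convention: the level is B3LYP-D3(BJ)/def2-SVP in the gas phase and the energies are given in electronic energy, unless something else is named; a barrier is counted from the minimum at the reactant end of the path. The calculation gives a barrier of 74.9 kcal/mol in electronic energy above the minimum at the reactant end of the path at B3LYP-D3(BJ)/def2-SVP in the gas phase. For the step as a whole it gives a reaction energy of 54.8 kcal/mol in electronic energy between the minima at the two ends of the path at B3LYP-D3(BJ)/def2-SVP in the gas phase.

The verdicts can now be taken item by item. On the height of the barrier, the blind forecast of 48.0 kcal/mol for the barrier in electronic energy above the minimum at the reactant end of the path at B3LYP-D3(BJ)/def2-SVP in the gas phase came out 26.9 kcal/mol too low. On the breaking carbon-carbon bond, the blind forecast of 2.15 Å for C8-C3 at the transition state came out 0.10 Å too long, which counts as a hit. On the bond to nitrogen, the forecast of 1.35 Å for N7-H6 came out 0.25 Å too long. On the position of the saddle point, the blind forecast that the transition state would be late holds: the saddle point is late.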